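Start with what sits at the reacting atoms in `Br[C:1]#[N+:7][O-:2].C1C[C:4](=[O:3])C1>>Br[C:1]1=[N:7][O:2][C:4]2(CCC2)[O:3]1`: a bromine on C1, and two ring methylene groups on C4. The step drawn here, read from left to right, is a 1,3-dipolar cycloaddition of a nitrile oxide to a carbonyl group.

The left partner is a chain of four heavy atoms: bromine, C1, N7, O2. C1 carries the bromine and a triple bond to N7, and it has no hydrogen. N7 has a positive formal charge and a single bond to O2, and O2 has a negative formal charge, so the molecule is neutral overall. The right partner is cyclobutanone, a four-membered carbon ring. C4 is its carbonyl carbon, double-bonded to O3. The remaining two bonds of C4 are ring bonds to methylene groups, so C4 has no hydrogen either, and the third methylene group lies across the ring from it. O3 has no other neighbour.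

The reacting atoms are the two ends of the nitrile oxide, C1 and O2, and the two atoms of the carbonyl group, C4 and O3. The pairing as drawn is carbon end to carbonyl oxygen and oxygen end to carbonyl carbon. Two bonds form: C1-O3 and O2-C4. The C1-N7 triple bond drops to a double bond, and O3-C4 drops to a single bond. The formal charges on N7 and O2 are gone in the product.

New in the product is a five-membered ring holding two oxygens and a nitrogen. In it C1 bears the bromine, O3 and the double bond to N7, while C4 bears O2 and O3 and remains part of the four-membered ring, a spiro centre shared by both rings.

Counted from the separated molecules: electronic energies, gas phase, geometries from B3LYP-D3(BJ)/def2-SVP throughout. Between B3LYP-D3(BJ)/def2-SVP and ωB97M-V/def2-TZVP this step's barrier moves by +1.8 kcal/mol: from 10.6 kcal/mol to 12.4 kcal/mol. Of its class 42 steps are computed alike: for them that move has a median of +2.0 kcal/mol, and eight of ten lie between +1.5 kcal/mol and +2.7 kcal/mol: this step lies inside that span. For a next step of this class computed alike: add the class's median to the barrier at B3LYP-D3(BJ)/def2-SVP and allow for 0.7 kcal/mol: in eight of ten or more of these steps the sum lay that near the barrier at ωB97M-V/def2-TZVP. This step's own sum, 12.6 kcal/mol, misses its barrier at ωB97M-V/def2-TZVP by 0.2 kcal/mol: within the allowance; taken as it is, the barrier at B3LYP-D3(BJ)/def2-SVP misses that at ωB97M-V/def2-TZVP by 1.8 kcal/mol; this step is itself among the 42 steps counted.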